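Two ester groups sit at the reacting atoms in `COC(=O)C[C:1]#[N+:6][CH-:5][C:2](OC)=[O:4]>>COC(=O)C[c:1]1[o:4][c:2](OC)[cH:5][n:6]1`. The step drawn here, read from left to right, is a ring closure of a C-acyl nitrile ylide to an oxazole. In the reactant, C1 carries a methylene group that bears a methyl ester, and a triple bond joins C1 to N6. N6 has the formal positive charge and links C1 to C5. C5 has the formal negative charge, one hydrogen and a bond to C2, the carbonyl carbon of the second ester; C2 bears a methoxy group, and its carbonyl oxygen is O4. The new bond is C1-O4, which closes a five-membered ring of C1, O4, C2, C5 and N6. C2-O4 drops to a single bond, and C5-C2 rises to a double bond. C1-N6, a triple bond in the reactant, is a ring bond of the oxazole, and both formal charges are gone. In the product, O4 bridges C1, with its methylene group, and C2, with its methoxy group. Counted from the reactant at its lowest located minimum: electronic energies, gas phase, geometries from B3LYP-D3(BJ)/def2-SVP throughout. 7.9 kcal/mol at B3LYP-D3(BJ)/def2-SVP, 8.1 kcal/mol at B3LYP-D3(BJ)/def2-TZVP: this step's barrier moves by +0.2 kcal/mol between the two. In its class the 53 steps computed alike have a median move of +0.3 kcal/mol; between -0.2 kcal/mol and +0.7 kcal/mol fall eight of ten moves: this step lies inside that span. The class's median move is small, +0.3 kcal/mol, so it is the allowance that counts; for a next step of this class computed alike, add the class's median to its barrier at B3LYP-D3(BJ)/def2-SVP and allow 0.5 kcal/mol either way for the barrier at B3LYP-D3(BJ)/def2-TZVP: it held in eight of ten or more of these steps. With no median added, this step's two barriers, 7.9 kcal/mol and 8.1 kcal/mol, are 0.2 kcal/mol apart; adding the median gives 8.2 kcal/mol and leaves 0.1 kcal/mol: within the allowance. The 53 steps counted do not include this step.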